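What could the forecaster see, and what not? It saw the two reactants, `C[C:7](C)=[CH2:4]` and `C[CH:3](C(N)=O)[OH:8]`, the two products, `C[C:3](C(N)=O)=[O:8]` and `C[CH:7](C)[CH3:4]`, and the list of bonds that change. It saw no energy, no length and no bond order.

What do the drawn structures say by themselves? In the reactants H3 is bonded to C3 and H8 to O8, and C3 also bears a methyl group and the amide group. In the alkene, C7 bears two methyl groups and C4 is the methylene end. In the products the former H3 is bonded to C7 and the former H8 to C4. Two bonds form, C7-H3 and C4-H8. Two bonds break, H3-C3 and H8-O8. C3-O8 rises to a double bond, and C7-C4 drops to a single bond. The reacting atoms C3, H3, C7, C4, H8 and O8 make up a ring of six atoms at the transition state.

How did the forecaster reason toward a barrier? The forecaster reasoned that hydrogen transfer to a plain alkene without any catalyst should be costly. The forecaster judged the arrangement to be matched in polarity, with the protic H8 going to C4 and the hydride-like H3 going to C7. It reasoned that positive charge would then build on the carbon with two methyl groups. The forecaster thought that the amide group on C3 would work against positive charge there and would make H3 a poorer hydride. It expected the choice of separate reactants as reference to take something off the barrier again.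

How did it reason toward the geometry? The forecaster assumed that a hydrogen between two carbon atoms would show two stretched partial bonds of like length. It expected the energy released to be mild, so H3 should stand about midpoint between C3 and C7. The forecaster pictured H3 as somewhat closer to C3 than to C7. With both partial bonds stretched to a like degree, the forecaster concluded that the transition state would be central.

The RGD1 data set reports no path followed from this saddle point at a DFT level; it assigned the saddle point to this reaction with a trained classifier. The saddle point and the energies are the set's: electronic energies at B3LYP-D3/TZVP in the gas phase, each side as the set optimised it, each molecule on its own. Ours, at B3LYP-D3(BJ)/def2-SVP on the set's geometries, are the bond orders (Wiberg, IAO basis) and the IAO charges.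

Where does H3 stand at the saddle point? On the side of the alkene, the optimised structure has C7-H3 at 1.50 Å at the transition state. For this forming bond, the forecast of 1.42 Å for C7-H3 is 0.08 Å shorter than the calculated value and counts as a hit.

And on the side of the alcohol carbon? The same structure shows H3-C3 at 1.23 Å. About this breaking bond: the forecast of 1.33 Å for H3-C3 is 0.10 Å longer than the calculated value and counts as a hit.

Where does the other hydrogen stand? The geometry places C4-H8 at 1.29 Å and H8-O8 at 1.32 Å.

How far has each bond come in bond order? For the pair that carries H3, C7-H3 stands at 34% of its change in bond order, and H3-C3 stands at 36% of its change in bond order. For the pair that carries H8, C4-H8 stands at 55% of its change in bond order, and H8-O8 stands at 57% of its change in bond order. The two bonds that only change their order show a bond order of 1.24 for C3-O8 and a bond order of 1.31 for C7-C4.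

What does that give for the four bonds as a group? On average the four forming and breaking bonds stand at 45% of their change in bond order. The calculation also yields a synchronicity of 0.85 at the transition state. On the position of the saddle point, the blind forecast that the transition state would be central holds: the saddle point is central.

What are the energies of the two sides? Between reactants and products the calculation finds a reaction energy that comes to -13.8 kcal/mol. The way back has a reverse barrier of 41.9 kcal/mol above the separate products.

How high is the forward climb? The saddle point stands at a barrier above the separate reactants that comes to 28.1 kcal/mol. The blind forecast of 43.0 kcal/mol for the barrier lies 14.9 kcal/mol over the calculated value.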